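What is the barrier of this step in two kinds of calculation, where does it stand among steps of its class, and what do I allow for on a next step of that class?

Begin with the groups on the reacting atoms, as drawn in `C/[N:3]=[CH:7]\N.N#[C:9][NH:4]N>>C[N:3]([C:9]#N)[CH:7](N)[NH:4]N`. A class means here the same pattern of bonds that form, break or change their order, between the same elements; its members are steps of two public data sets, computed anew.

The molecule on the left is a formamidine. Its N3 carries a methyl group and is double-bonded to C7, and C7 carries a hydrogen and an amino group. The molecule on the right is a hydrazine with a cyano group on one nitrogen. N4 carries a hydrogen, a terminal amino group and the cyano group, which is attached through C9. C9 is triple-bonded to a nitrogen without a label, and that triple bond is still there in the product.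

Now the changes. Two bonds form: C7-N4 and N3-C9. One bond breaks: N4-C9. C7-N3 drops to a single bond. The two atoms of the broken bond therefore end up on the two ends of the former double bond, N4 on C7 and C9 on N3. The cyano group is bonded to N4 on the left and to N3 on the right. N3, C7, N4 and C9 are the reacting atoms, and at the saddle point they form a ring of four atoms. Every hydrogen stays on the atom that carries it.

In the product, `C[N:3]([C:9]#N)[CH:7](N)[NH:4]N`, C7 has four single bonds, to its hydrogen, its amino group, N3 and N4. N3 bears the methyl group, the cyano group and C7, and N4 bears its hydrogen, the terminal amino group and C7.

On geometries from B3LYP-D3(BJ)/def2-SVP throughout: electronic energies in the gas phase, with barriers from the separated molecules. This step's barrier is 44.3 kcal/mol at B3LYP/def2-SVP and 38.8 kcal/mol at B3LYP-D3(BJ)/def2-SVP: it moves by -5.5 kcal/mol. That move has a median of -6.7 kcal/mol in its class (106 steps computed alike) and runs from -8.1 kcal/mol to -5.1 kcal/mol in eight of ten: this step lies inside that span. A next step of this class computed alike: its barrier at B3LYP/def2-SVP plus the class's median, give or take 1.6 kcal/mol, is what to expect at B3LYP-D3(BJ)/def2-SVP: it held in eight of ten or more of these steps. On this step itself 44.3 kcal/mol with the median added gives 37.6 kcal/mol, 1.2 kcal/mol from the 38.8 kcal/mol at B3LYP-D3(BJ)/def2-SVP: within that allowance; taken as it is, the barrier at B3LYP/def2-SVP misses that at B3LYP-D3(BJ)/def2-SVP by 5.5 kcal/mol; this step is itself among the 106 steps counted.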